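What barrier does the step `CC[N+:6](=[CH2:4])[O-:7].C/[N:2]=[CH:1]/CC(F)(F)F>>CC[N:6]1[CH2:4][N:2](C)[C@@H:1](CC(F)(F)F)[O:7]1` have, how far is that barrier corrected between two kinds of energy, and what margin belongs on a further step of its class?

Two bonds have to be made, C4-N2 and O7-C1, while C4-N6 drops to a single bond and N2-C1 drops to a single bond. As drawn, from left to right, this step is a 1,3-dipolar cycloaddition of a nitrone to an imine. The nitrone carries an ethyl group on N6, and N6 is bonded to O7 and doubly bonded to the methylene carbon C4. N6 bears the formal positive charge and O7 the formal negative charge. The imine has a methyl group on N2, and N2 is doubly bonded to C1. C1 bears one hydrogen and a methylene group that ends in the trifluoromethyl group. New in the product is a saturated five-membered ring, closed through O7, N6, C4, N2 and C1, and both formal charges are gone. In that ring N6 bears the ethyl group, C4 is a methylene carbon between N6 and N2, and N2 is a neutral amine nitrogen with its methyl group. C1, bonded to O7, N2, hydrogen and the side chain, is a stereocentre, drawn as one configuration.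

Measured from the separated molecules, the two barriers share one level, B3LYP-D3(BJ)/def2-SVP, which also gave geometries and harmonic frequencies; each gas counts as ideal, 1 atm, 298.15 K; in this class two molecules meet at the saddle point. To the electronic barrier are added the changes in zero-point energy and thermal enthalpy and the entropy term, which is minus the temperature times the change in entropy. This step's barrier goes from 11.6 kcal/mol in electronic energy to 25.9 kcal/mol in free energy: by +14.3 kcal/mol. Two molecules become one unit at the saddle point, so free motion turns into vibration: the entropy term alone comes to +13.3 kcal/mol. In the 64 steps counted for this class the median correction is +15.0 kcal/mol, four in five from +14.4 kcal/mol to +15.8 kcal/mol; this step's correction lies under that range. A margin of 0.8 kcal/mol around the electronic barrier plus 15.0 kcal/mol took in at least four in five of these steps: keep it for a further step. The rule's answer for this step is 26.6 kcal/mol, the calculated barrier 25.9 kcal/mol; they part by 0.7 kcal/mol: inside the margin; the margin is the greater distance from the median to an end of the range, so a step past the end nearer the median may still fall inside it. This step's numbers are for its exo transition state.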